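`[CH2:8]=[CH2:2].Fc1c(F)c(F)c([C:4](=[O:3])[O:1][OH:6])c(F)c1F`

C2 and C8 are the two ends of the alkene, and each carries two hydrogens and nothing else. On the other partner, the terminal peroxide oxygen O6 bears H6 and is joined to O1. O1 sits on the carbonyl carbon C4, which also holds the carbonyl oxygen O3 and a ring with five fluorine atoms. The step as drawn is `[CH2:8]=[CH2:2].Fc1c(F)c(F)c([C:4](=[O:3])[O:1][OH:6])c(F)c1F>>[CH2:8]1[CH2:2][O:6]1.Fc1c(F)c(F)c([C:4]([OH:3])=[O:1])c(F)c1F`. The step drawn here, read from left to right, is an epoxidation of an alkene by a peracid (the Prilezhaev reaction). C8-O6 and C2-O6 form, O6-O1 and O6-H6 break, and H6-O3 forms. At C4, O1-C4 rises to a double bond and C4-O3 drops to a single bond.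

What might one foresee from these structures? The forecaster reasoned that the fluorinated ring would make O6 more electrophilic. The forecaster judged that the unsubstituted alkene would be a modest nucleophile. The forecaster concluded that these two effects would settle the height of the barrier. The forecaster argued that trading the weak peroxide bond and the alkene's pi bond for two carbon-oxygen bonds and a restored carbonyl would release much energy, so the transition state should lie early. The forecaster expected O6-O1 to lengthen at the saddle point, while H6 would stay on O6 until beyond the barrier. The forecaster inferred that O6-O1 would therefore change before H6-O3. The forecaster expected the path to run in two stages, oxygen transfer and then proton relay.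

The setting, unless another is named: electronic energy, B3LYP-D3(BJ)/def2-SVP, the gas phase, with a barrier measured from the complex of the two partners. The bond orders are of Wiberg's kind, in the IAO basis.

Where do C2, C8 and O6 stand near the start of the stretch? 2% of the way along the stretch of the path in which the bonds change, the electronic energy at B3LYP-D3(BJ)/def2-SVP in the gas phase lies 8.4 kcal/mol above the complex of the two partners; C8-O6 measures 2.46 Å (bond order 0.06), C2-O6 measures 2.42 Å (0.06), H6-O3 measures 1.77 Å (0.09), O6-H6 measures 0.99 Å (0.75), O6-O1 measures 1.48 Å (0.90).

Where does the transition state lie? 42% of the stretch of the path in which the bonds change lies before the transition state. The blind forecast that the transition state would be early holds: judged by how far the bond changes have come at the transition state, 28% on average (under 40% early, over 60% late), the transition state is early; the per cent of the stretch says where it lies on the way, which is another measure.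

How high is the barrier? The calculation gives a barrier that comes to 26.3 kcal/mol in electronic energy above the complex of the two partners at ωB97M-V/def2-TZVP//B3LYP-D3(BJ)/def2-SVP in the gas phase. The path itself has a barrier that comes to 18.0 kcal/mol in electronic energy above the complex of the two partners at B3LYP-D3(BJ)/def2-SVP in the gas phase. The blind forecast of 13.0 kcal/mol for the barrier in electronic energy above the complex of the two partners at B3LYP-D3(BJ)/def2-SVP in the gas phase came out 5.0 kcal/mol too low.

Do O6-O1 and H6-O3 change together or one after the other? The blind forecast that O6-O1 would change before H6-O3 along the path holds: along the path H6-O3 lags behind O6-O1. O6-O1 is half changed at 44% of the stretch of the path in which the bonds change, and H6-O3 is half changed at 85% of that stretch. Along the path H6-O3 and O6-H6 change together.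

And the two new bonds to O6? At the transition state, C2-O6 and C8-O6 are about equally far along.

How many stages does the path have? The blind forecast that the path would run in two stages does not hold: the path runs in one stage.

The atoms to watch now are H6, O3 and O1. 98% of the way along the stretch of the path in which the bonds change, the electronic energy at B3LYP-D3(BJ)/def2-SVP in the gas phase lies 27.0 kcal/mol below the complex of the two partners; C8-O6 measures 1.60 Å (bond order 0.87), C2-O6 measures 1.55 Å (0.89), H6-O3 measures 1.09 Å (0.63), O6-H6 measures 1.51 Å (0.22), O6-O1 measures 2.28 Å (0.03).

The path goes on beyond the point at 98% of that stretch: the energy there is still 32.2 kcal/mol above the minimum at the product end of the path. The step has a reaction energy that comes to -59.2 kcal/mol in electronic energy between the minima at the two ends of the path at B3LYP-D3(BJ)/def2-SVP in the gas phase.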